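The groups on the reacting atoms can be read directly from the drawn reaction: `C[C:9](=O)[N:5](C)/[C:4](C)=[N:1]/c1cccc(Cl)c1>>C[C:9](=O)[N:1](c1cccc(Cl)c1)/[C:4](C)=[N:5]/C`. The step drawn here, read from left to right, is a 1,3-shift of an acyl group between the two nitrogens of an amidine.

In the reactant the amidine unit is the chain of N5, C4 and N1. C4 stands between the two nitrogens and carries a methyl group. N5 has three neighbours: C4, a methyl group and the acetyl carbon C9, and it bears no hydrogen. C9 is a carbonyl carbon, with a double bond to its oxygen and a methyl group of its own. N1 has two neighbours: it is joined to C4 by the double bond of the amidine and to a phenyl ring that carries a chlorine atom at a meta position. Neither molecule carries a formal charge, and the chlorophenyl ring is the one ring in either structure. The four reacting atoms lie in an open chain, in the sequence C9, N5, C4, N1, and its two end atoms, C9 and N1, are not bonded to each other in the reactant.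

Reactant and product hold the same atoms, and four bonds change between them. C9-N1 forms and C9-N5 breaks. N5-C4 rises to a double bond, and C4-N1 drops to a single bond. In the product the acetyl group stands on N1, which now bears C9, C4 and the chlorophenyl ring, and N5 now bears its methyl group and a double bond to C4.

Gas phase, electronic energies, barriers from the reactant at its lowest located minimum; the geometries come from B3LYP-D3(BJ)/def2-SVP. At B3LYP-D3(BJ)/def2-SVP this step's barrier is 30.1 kcal/mol, at ωB97M-V/def2-TZVP 31.4 kcal/mol: a move by +1.3 kcal/mol. In its class, 49 steps computed alike, the same change comes to +1.4 kcal/mol in the median and to between +0.8 kcal/mol and +2.0 kcal/mol in eight of ten: this step lies inside that span. In eight of ten or more of these steps the class's median, added to the barrier at B3LYP-D3(BJ)/def2-SVP, gave the barrier at ωB97M-V/def2-TZVP to within 0.6 kcal/mol: on a next step of the class computed alike allow for that much. For this step too the sum came within the allowance: 31.5 kcal/mol, 0.1 kcal/mol from its barrier at ωB97M-V/def2-TZVP; without the median added the miss is 1.3 kcal/mol; this step is one of the 49 steps counted.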